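`CO[C:6](C)=[C:2]=O.COC(OC)[CH:1]=[O:3]>>COC(OC)[C@@H:1]1[C@@:6](C)(OC)[C:2](=O)[O:3]1`

`CO[C:6](C)=[C:2]=O.C1CC([CH:1]=[O:3])C1>>CO[C@@:6]1(C)[C:2](=O)[O:3][C@@H:1]1C1CCC1`

One class holds both reactions shown: taken from left to right as drawn, either one is a [2+2] cycloaddition of a ketene with a carbonyl compound to a beta-lactone.

The one change between the two reactions is the group on C1: a dimethoxymethyl group in the dimethoxymethyl member, a cyclobutyl group in the cyclobutyl member. On the left-hand side of each stand two molecules. One is the ketene, in which C6, bearing a methoxy group and a methyl group, is doubly bonded to C2, and C2 carries the ketene oxygen. The other is an aldehyde with C1 as its carbonyl carbon and O3 as its carbonyl oxygen: dimethoxyacetaldehyde in the dimethoxymethyl member, cyclobutanecarbaldehyde in the cyclobutyl member. On the right-hand side of each stands one molecule, a beta-lactone with a four-membered ring. The ring atoms are C1, C6, C2 and O3, and C2 bears the carbonyl oxygen of the lactone. The right-hand side has two bonds that the left-hand side lacks, C6-C1 and C2-O3. C6-C2 drops to a single bond, and C1-O3 drops to a single bond. The changed group sits directly on C1, an atom whose bonds change, on both sides: on the carbonyl carbon of the aldehyde at the left, on the ring carbon between O3 and C6 at the right.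

One definition serves both members: right-hand side less left-hand side, taken between the separate, relaxed molecules of the two sides; neither the level nor the medium changes: each number is a reaction energy at B3LYP-D3(BJ)/def2-SVP in the gas phase; structures are not part of the comparison: reactants and products are those of B3LYP-D3(BJ)/def2-SVP, and so are the harmonic frequencies; two reaction energies within 1.0 kcal/mol of each other are too close to call; otherwise the more negative one is named as the lower; free energy is meant at 298.15 K, with each molecule as an ideal gas at 1 atm; where two molecules become one, the free motion of two is traded for vibration in one, and the entropy so lost puts the reaction energy in free energy above the electronic one.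

In electronic energy the reaction energy of the dimethoxymethyl member is -46.0 kcal/mol and that of the cyclobutyl member -43.0 kcal/mol; the difference comes to 3.0 kcal/mol, and the lower value belongs to the dimethoxymethyl member.

The dimethoxymethyl member has a reaction energy of -26.8 kcal/mol in free energy, the cyclobutyl member one of -24.1 kcal/mol; the two differ by 2.7 kcal/mol, with the dimethoxymethyl member the lower.

Run the cyclobutyl member's reaction forwards and the dimethoxymethyl member's backwards, on paper: the energy of that exchange is the cyclobutyl member's reaction energy less the dimethoxymethyl member's.

Between electronic energy and free energy the shifts in reaction energy are +19.2 kcal/mol for the dimethoxymethyl member, +18.9 kcal/mol for the cyclobutyl member; the difference between the two changes by 0.3 kcal/mol, from +3.0 kcal/mol to +2.7 kcal/mol.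

The count for this class covers 461 pairs built from 357 reactions: this change of the kind of energy shifts a reaction energy by 18.1 kcal/mol and the difference within a pair by 0.3 kcal/mol, median sizes; in eight pairs out of ten the difference changes by at most 0.7 kcal/mol; of 393 pairs with a lower member in electronic energy, that member is still the lower in free energy in 378, the other one in none, and the call is too close in 15; that count includes this pair.

On a further pair from this class, carry the difference in electronic energy over unchanged; eight times out of ten the difference in free energy lies within 0.7 kcal/mol of that; the lower member stays the lower in 378 of 393 pairs that can be ranked; single reaction energies are shifted at least twice as much, 18.1 kcal/mol against 0.3 kcal/mol in the median; what is measured is the change of the kind of energy, not the error of the harmonic treatment.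

For this pair the rule is off by 0.3 kcal/mol, a miss within the 0.7 kcal/mol that covers eight pairs in ten; in electronic energy as in free energy, the lower reaction energy belongs to the dimethoxymethyl member.

How often such an estimate holds was counted on some computed cases of the class; for further cases it may hold less often.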